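How far along its path does the saddle point of this step lie, and where does that place stand among the steps of its class?

At the reactant end of the path, before any bond has started to change, the two partners are `CC(=O)[N-:5]/[N+:2](C)=[N:4]/C` and `C/[CH:1]=[CH:7]/CC#N`. The reaction as drawn is `CC(=O)[N-:5]/[N+:2](C)=[N:4]/C.C/[CH:1]=[CH:7]/CC#N>>CC(=O)[N:5]1[N:2](C)[N:4](C)[C@H:1](C)[C@H:7]1CC#N`. The step drawn here, read from left to right, is a 1,3-dipolar cycloaddition of an azimine to an alkene.

The azimine is an open chain of three nitrogens, N5, N2 and N4. N5 stands at one end of the chain; it carries a formal negative charge and an acetyl group, whose carbonyl carbon is bonded directly to it. N2 is the central atom; it carries a formal positive charge and a methyl group. N4 stands at the other end, is joined to N2 by a double bond and carries a methyl group of its own. The alkene has its double bond between C1 and C7. C1 bears a methyl group and one hydrogen. C7 bears one hydrogen and a cyanomethyl group, in which a methylene carbon stands between C7 and the cyano group. The methyl and cyanomethyl groups are drawn trans across the double bond.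

Reading the two structures side by side, the end nitrogens of the chain meet the alkene carbons: N4 goes to C1, and N5 goes to C7. Two bonds form in this step: N4-C1 forms, and N5-C7 forms. Nothing is drawn as breaking: N4-N2 drops to a single bond, and C1-C7 drops to a single bond. The product has a five-membered ring of N5, N2, N4, C1 and C7, with three nitrogens in a row and two carbons, and no formal charges remain in it. Every group stays on its atom: the acetyl group on N5, methyl groups on N2, N4 and C1, the cyanomethyl group on C7. C1 and C7 are drawn as stereocentres in the product. On the way there, at the saddle point, the reacting atoms N4, N2, N5, C7 and C1 form a ring of five atoms, and its shape is endo.

Energies are electronic, at B3LYP-D3(BJ)/def2-SVP in the gas phase, counted from the complex of the two partners; how far a bond has come means the share made of its change in Wiberg bond order between the path's two ends. The barrier comes to 16.2 kcal/mol, the reaction energy to -26.3 kcal/mol. The saddle point has N4-C1 at 2.09 Å (bond order 0.42) and N5-C7 at 2.09 Å (bond order 0.38). On the mean the two forming bonds have come 41% of their way at the saddle point; the 45 steps of its class computed alike show a median of 39%, eight of ten between 35% and 41%: this step lies at the upper edge of that span, within a point of its end. Up to a reaction energy of -26.9 kcal/mol, their median, these steps make up the more downhill half, with saddle points at a median of 38%; the other half at 40%: in this class the bonds have come less far at the saddle points of the more downhill steps; this step is of the less downhill half. Beside two other classes computed alike, from the most downhill on, each with its median reaction energy and the median of how far the bonds have come at its saddle points: 123 steps of the kind a 1,3-dipolar cycloaddition of an azomethine ylide to an alkyne: -67.2 kcal/mol, 21%; this step's own class, 45 steps: -26.9 kcal/mol, 39%; 210 steps of the kind an electrocyclic ring opening of a cyclobutene: -9.5 kcal/mol, 45%. In this step's class the bonds have come within 4 points of the class's median in eight of ten or more of the steps: so much to allow for on a next step of the class; less far the more downhill that next step is.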